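`c1ccc([N+:6](=[CH2:4])[O-:3])cc1.COB(OC)[C:1]#[CH:5]`

What happens to the barrier and the transition state of this cycloaddition when the dimethoxyboryl group on C1 of the alkyne is replaced by a 3-pyridyl group?

For the dimethoxyboryl member, the reaction as drawn is `c1ccc([N+:6](=[CH2:4])[O-:3])cc1.COB(OC)[C:1]#[CH:5]>>COB(OC)[C:1]1=[CH:5][O:3][N:6](c2ccccc2)[CH2:4]1`. The molecule `[CH2:4]=[N+:6]([O-:3])c1ccccc1` has a methylene end, C4, bonded to N6, and N6 also carries O3 and a phenyl group. The alkyne `[CH:5]#[C:1]B(OC)OC` has boron bonded directly to C1, and its other end, C5, carries one hydrogen. The alkyne `[CH:5]#[C:1]c1cccnc1` has a ring carbon of the 3-pyridyl group in that same place on C1. The varied group therefore sits on an atom that gains a bond. C4-C1 forms and O3-C5 forms, while C4-N6 drops to a single bond and C1-C5 drops to a double bond. Each drawn product carries a five-membered ring.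

From the structures, the forecaster reasoned that the barrier would be set mainly by the height of the alkyne's empty orbital. It reasoned that the 3-pyridyl ring would pull that orbital down only mildly. The forecaster thought the empty p orbital on boron would pull it down further than the ring. It reasoned that boron could take up charge at C1 directly. The forecaster expected the dimethoxyboryl member to have the lower barrier, and it guessed a size for the gap.

What follows is electronic energy at ωB97M-V/def2-TZVP on geometries from B3LYP-D3(BJ)/def2-SVP in the gas phase, with each barrier counted from the separated molecules, wherever nothing else is named. On the direction of the effect, the blind forecast that the dimethoxyboryl member would have the lower barrier holds: the barrier in electronic energy above the separated molecules at ωB97M-V/def2-TZVP//B3LYP-D3(BJ)/def2-SVP in the gas phase for the 3-pyridyl member, 10.5 kcal/mol, is higher than that for the dimethoxyboryl member, 6.3 kcal/mol. The blind forecast of 3.0 kcal/mol for the gap by which the dimethoxyboryl member would lie below the other, both barriers taken in electronic energy above the separated molecules at ωB97M-V/def2-TZVP//B3LYP-D3(BJ)/def2-SVP in the gas phase, came out 1.2 kcal/mol too small, which counts as a hit. Set member against member, the barrier in electronic energy above the separated molecules at ωB97M-V/def2-TZVP//B3LYP-D3(BJ)/def2-SVP in the gas phase of the 3-pyridyl member lies 4.2 kcal/mol above that of the dimethoxyboryl member.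

The next question concerns the transition states themselves. By bond order is meant the Wiberg bond order in the IAO basis, by charge the IAO charge, at B3LYP-D3(BJ)/def2-SVP. Of the two forming bonds, C4-C1 is the one that reaches the varied group, and O3-C5 closes the ring at the terminal carbon. At the transition state of the dimethoxyboryl member, O3-C5 and C4-C1 are about equally far along, and O3-C5 and C4-C1 are about equally far along at the transition state of the 3-pyridyl member. As for the position on the path, the transition state is early in both members. The two members are about the same in the mean share of their change in bond order that the two forming bonds have made, the charge on C4, the charge on O3 and the synchronicity, all at the transition state.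

The atom to look at now is C1, which bears the varied group. There, the charge on C1 at the transition state of the 3-pyridyl member, -0.09 e, is more positive than that at the transition state of the dimethoxyboryl member, -0.21 e. At the terminal carbon, the calculation has a charge of -0.11 e on C5 at the transition state of the dimethoxyboryl member, beside a charge of -0.13 e on C5 at the transition state of the 3-pyridyl member.

The products are `COB(OC)C1=CON(c2ccccc2)C1` and `C1=C(c2cccnc2)CN(c2ccccc2)O1`. For the end of the step, the reaction energy in electronic energy between the separate, relaxed molecules of the two sides at ωB97M-V/def2-TZVP//B3LYP-D3(BJ)/def2-SVP in the gas phase for the 3-pyridyl member, -53.0 kcal/mol, is lower than that for the dimethoxyboryl member, -51.2 kcal/mol. Read with the method that supplied the geometries, the barrier in electronic energy above the separated molecules at B3LYP-D3(BJ)/def2-SVP in the gas phase for the 3-pyridyl member, 5.7 kcal/mol, is higher than that for the dimethoxyboryl member, 1.6 kcal/mol.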